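Partner A is `COC(=O)[C:7](C#N)=[N+:9]=[N-:3]`, which bears N3, C7 and N9, and partner B is `[CH:1]#[C:2]Br`, which bears C1 and C2. As drawn, C7 carries a methyl ester group and a cyano group and is joined to N9, which in turn is joined to the terminal nitrogen N3. In the alkyne, C2 bears the bromine atom and C1 bears a hydrogen atom. The product is a ring of five atoms, so two new bonds are needed. C7-C2 forms, and N3-C1 forms. C2-C1 drops to a double bond, and C7-N9 drops to a single bond.

From the structures alone, which of the two new bonds would one expect to be further along at the saddle point? The forecaster reasoned that the ester and cyano groups on C7 make the diazo compound electron-poor, so that the alkyne would act as the donor. It reasoned that the acceptor orbital of the diazo compound should weigh most on N3. The forecaster thought of bromine as a weak donor, so that the donor orbital of the alkyne should weigh more on C1 than on C2. Both arguments led the forecaster to expect N3-C1 to be the more advanced bond and C7-C2 the longer contact. For the barrier, the forecaster judged the doubly substituted diazo compound to be reasonably reactive and the bromoalkyne a workable partner. It reasoned that bending the alkyne would cost something and that the complex of the two partners should be a shallow minimum.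

At the saddle point the reacting atoms form a ring of five atoms, and the optimised structure has C7-C2 at 2.32 Å and N3-C1 at 2.15 Å at the transition state. For the carbon-carbon contact, the forecast of 2.42 Å for C7-C2 is 0.10 Å longer than the calculated value and counts as a hit. The forecast of 2.20 Å for N3-C1 is 0.05 Å longer than the calculated value and counts as a hit. How far each bond has come is a matter of bond orders; the bond orders are of Wiberg's kind, in the IAO basis and the charges are IAO charges, at B3LYP-D3(BJ)/def2-SVP. In the calculation, C7-C2 has made 27% of its change in bond order at the transition state, and N3-C1 has made 30% of its change in bond order. Along the path N3-C1 and C7-C2 change together. On the question of which bond is further along, the blind forecast that N3-C1 would be further along than C7-C2 at the transition state does not hold: N3-C1 and C7-C2 are about equally far along at the transition state. As to where the saddle point lies between the two ends, the transition state is early.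

What remains is the height of the climb and the end of the step. For the energies, what follows is enthalpy at ωB97M-V/def2-TZVP on geometries from B3LYP-D3(BJ)/def2-SVP in the gas phase wherever nothing else is named, with each barrier counted from the complex of the two partners. The calculation gives a 25.8 kcal/mol barrier in enthalpy above the complex of the two partners at ωB97M-V/def2-TZVP//B3LYP-D3(BJ)/def2-SVP in the gas phase. Regarding this height, the blind forecast of 18.0 kcal/mol for the barrier in enthalpy above the complex of the two partners at ωB97M-V/def2-TZVP//B3LYP-D3(BJ)/def2-SVP in the gas phase lies 7.8 kcal/mol under the calculated value. The step ends with a -38.4 kcal/mol reaction energy in enthalpy between the minima at the two ends of the path at ωB97M-V/def2-TZVP//B3LYP-D3(BJ)/def2-SVP in the gas phase.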